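What happens to the bonds in the step `C[Si](C)(C)[C@H:3]([CH:2]=[CH2:5])[O:4][C:9]#[N:6]>>C[Si](C)(C)/[CH:3]=[CH:2]/[CH2:5][N:6]=[C:9]=[O:4]`, and how high is its barrier? One bond forms and one breaks: N6-C5 forms, joining the nitrogen of the cyano group to the methylene end of the vinyl group, and O4-C3 breaks, cutting the oxygen away from the carbon that bears silicon. The reactant is an allylic cyanate. O4 stands on C3 and on C9, C9 carries N6 by a triple bond, and C3 carries the trimethylsilyl group, one hydrogen and the vinyl group made of C2 and C5. Read along the drawn chain, the atoms run C5, C2, C3, O4, C9, N6, so the two atoms that bond are the two ends of this chain. Counting the bonds at each atom gives the other four changes. C2-C5 drops to a single bond and C3-C2 rises to a double bond, so the carbon-carbon double bond moves one position along the chain. C9-O4 rises to a double bond, and N6-C9 drops from a triple to a double bond. The product is an allylic isocyanate: N6 stands on C5, now a methylene group, and C9 stands between N6 and O4 with a double bond to each. The new alkene is drawn trans, with the trimethylsilyl group on C3 and the methylene group on C2 at opposite sides. C3 is a stereocentre in the reactant as drawn and an alkene carbon in the product. At the saddle point the reacting atoms C5, C2, C3, O4, C9 and N6 form a ring of six atoms.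

Each number in a solvent rests on single points at the gas-phase geometries, in electronic energy at B3LYP-D3(BJ)/def2-SVP, and is set against the gas phase; the barrier is counted from the minimum at the reactant end of the path; up to 0.5 kcal/mol counts as about the same. For the passage from cyanate to isocyanate the calculation finds a barrier of 11.5 kcal/mol in the gas phase. The silicon atom stands on C3 in both structures as drawn. For acetonitrile, the conductor-like model lowers the barrier by 1.0 kcal/mol; SMD lowers it by 1.5 kcal/mol. For toluene, the conductor-like model lowers the barrier by 0.5 kcal/mol; SMD lowers it by 0.8 kcal/mol: the first counts as about the same as in the gas phase. The three methyl groups on silicon take no part in the bond changes as drawn. Acetonitrile and toluene leave the barrier about where the other does, 0.5 kcal/mol apart, both in the conductor-like model. C9 is bonded to both O4 and N6 in both structures as drawn. By charge is meant the IAO charge. The labelled atoms are C3, C2 and C5 of the allyl unit, O4, and C9 and N6 of the cyano group as drawn; at them N6-C5 forms, O4-C3 breaks, C9-O4 and C3-C2 each rise to a double bond, C2-C5 drops to a single bond and N6-C9 drops from a triple to a double bond. Signs aside, the labelled atoms bear 0.18 e more charge at the transition state than at the reactant end of the path. Take 100 steps computed alike whose labelled atoms bear over 0.10 e more charge, signs aside, at the transition state: acetonitrile in the conductor-like model lowers the barrier in 64 of them, leaves it about the same in 20 and raises it in 16; this step is among the 64 with the lower barrier; in SMD acetonitrile lowers this step's barrier.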